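`C[Si](C)(C)C[C:6]1=[C:1](C#N)[C@@H:3]2O[C@H:9]1[CH:8]=[CH:4]2`

Which of C3-C1, C9-C6, C3-C4, C8-C9, C4-C8 and C6-C1 are made, broken or changed in order in `C[Si](C)(C)C[C:6]1=[C:1](C#N)[C@@H:3]2O[C@H:9]1[CH:8]=[CH:4]2>>C[Si](C)(C)C[C:6]#[C:1]C#N.o1[cH:3][cH:4][cH:8][cH:9]1`, and what barrier does that step carry? The step drawn here, read from left to right, is a retro-Diels-Alder loss of an alkyne from a 7-oxanorbornadiene to a furan. C3-C1 and C9-C6 are the two bonds that break, and the other four keep their atoms bonded and change order. The reactant is a bicycle: a six-membered carbon ring runs through C1, C3, C4, C8, C9 and C6, and an oxygen atom bridges C3 and C9. That bridge also divides the bicycle into two five-membered oxygen rings, one holding the C4-C8 double bond, the other the C6-C1 double bond. C3 and C9 are the bridgeheads: each bears a hydrogen and the oxygen, and each is joined to one carbon of either double bond. C3 is bonded to C1 and C4, C9 to C6 and C8. C1 bears the cyano group. C6 bears a trimethylsilylmethyl group, its methylene carbon attached to the ring and its silicon carrying three methyl groups. C4 and C8 each bear one hydrogen. C6-C1 rises to a triple bond. C3-C4 rises to a double bond, C8-C9 rises to a double bond, and C4-C8 drops to a single bond. The oxygen stays bonded to C3 and C9, and every hydrogen stays on its carbon. New are furan `c1ccoc1` and the alkyne `C[Si](C)(C)C[C:6]#[C:1]C#N`, whose triple bond carries the cyano group at C1 and the trimethylsilylmethyl group at C6. Both barriers are electronic energies in the gas phase, counted from the reactant at its lowest located minimum, on geometries from B3LYP-D3(BJ)/def2-SVP. This step's barrier is 33.0 kcal/mol at B3LYP-D3(BJ)/def2-SVP and 40.2 kcal/mol at ωB97M-V/def2-TZVP: it moves by +7.2 kcal/mol. That move has a median of +5.4 kcal/mol in its class (153 steps computed alike) and runs from +3.9 kcal/mol to +7.1 kcal/mol in eight of ten: this step lies over the upper end of that span. The barrier at B3LYP-D3(BJ)/def2-SVP with the class's median added came within 1.7 kcal/mol of the barrier at ωB97M-V/def2-TZVP in eight of ten or more of these steps: allow for as much on a next step of the class. Held against this step: the sum, 38.4 kcal/mol, lies 1.8 kcal/mol from the barrier at ωB97M-V/def2-TZVP, 40.2 kcal/mol: outside the allowance.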